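Tetrazole notes, for later. The drawn step: `C[c:3]1[n:1][n:4][n:6](-c2ccccc2Cl)[n:9]1>>C[C:3]#[N+:9][N-:6]c1ccccc1Cl.[N:1]#[N:4]`. A methyl group sits on C3, and N6 carries the aryl ring with its ortho chlorine. N1 and N4 carry no substituent. The five-membered ring runs C3, N1, N4, N6, N9 and back to C3. C3-N1 breaks and N6-N4 breaks. That frees N1 and N4 as dinitrogen, while C3, N9 and N6 remain as a chain carrying both substituents.

As drawn, from left to right, this step is a loss of dinitrogen from a 2,5-disubstituted tetrazole to a nitrile imine.

The forecaster reasoned that the transition state would have to pay for losing the stabilization of the aromatic ring. The forecaster thought that two ring bonds would be breaking at once before the triple bond of the departing dinitrogen was fully formed. It also assumed that tetrazoles of this kind would need strong heating to shed nitrogen. The forecaster argued that turning an aromatic ring into a reactive dipole plus dinitrogen would cost electronic energy. It expected the very strong nitrogen triple bond to limit that cost.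

Convention for these notes: energies are given in electronic energy at ωB97M-V/def2-TZVP//B3LYP-D3(BJ)/def2-SVP in the gas phase, unless something else is named, and a barrier is counted from the reactant at its lowest located minimum. The saddle point of this ring opening sits at a barrier of 44.7 kcal/mol in electronic energy above the reactant at its lowest located minimum at ωB97M-V/def2-TZVP//B3LYP-D3(BJ)/def2-SVP in the gas phase. The blind forecast of 40.0 kcal/mol for the barrier in electronic energy above the reactant at its lowest located minimum at ωB97M-V/def2-TZVP//B3LYP-D3(BJ)/def2-SVP in the gas phase was 4.7 kcal/mol too low.

Now the same saddle point in other kinds of energy. The first move away from the bare number brings a barrier of 41.2 kcal/mol in electronic energy with zero-point energy above the reactant at its lowest located minimum at ωB97M-V/def2-TZVP//B3LYP-D3(BJ)/def2-SVP in the gas phase. The enthalpy of activation is the difference in enthalpy between the saddle point and the reactant, each taken as its electronic energy plus zero-point and thermal terms. The calculation has a barrier of 41.8 kcal/mol in enthalpy above the reactant at its lowest located minimum at ωB97M-V/def2-TZVP//B3LYP-D3(BJ)/def2-SVP in the gas phase. Next comes a barrier of 40.5 kcal/mol in free energy (harmonic, 1 atm) above the reactant at its lowest located minimum at ωB97M-V/def2-TZVP//B3LYP-D3(BJ)/def2-SVP in the gas phase. The treatment of the low modes brings a barrier of 40.6 kcal/mol in free energy (low modes after Grimme, 1 atm) above the reactant at its lowest located minimum at ωB97M-V/def2-TZVP//B3LYP-D3(BJ)/def2-SVP in the gas phase. Switching the standard state gives a barrier of 40.5 kcal/mol in free energy (harmonic, 1 M) above the reactant at its lowest located minimum at ωB97M-V/def2-TZVP//B3LYP-D3(BJ)/def2-SVP in the gas phase. Both switches at once give a barrier of 40.6 kcal/mol in free energy (low modes after Grimme, 1 M) above the reactant at its lowest located minimum at ωB97M-V/def2-TZVP//B3LYP-D3(BJ)/def2-SVP in the gas phase.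

Now keep the geometries and swap the functional. On the geometries optimised at B3LYP-D3(BJ)/def2-SVP, the saddle point's and those of the minima on both sides, the barrier in electronic energy above the reactant at its lowest located minimum in the gas phase comes to 35.5 kcal/mol at B3LYP-D3(BJ)/def2-SVP, 42.7 kcal/mol at M06-2X/def2-TZVP, 46.6 kcal/mol at ωB97X-D/def2-SVP and 44.7 kcal/mol at ωB97M-V/def2-TZVP. Taking the shifts one at a time, going from B3LYP-D3(BJ)/def2-SVP to M06-2X/def2-TZVP//B3LYP-D3(BJ)/def2-SVP, in electronic energy in the gas phase, raises the barrier, counted from the reactant at its lowest located minimum, by 7.2 kcal/mol. Likewise, going from B3LYP-D3(BJ)/def2-SVP to ωB97X-D/def2-SVP//B3LYP-D3(BJ)/def2-SVP, in electronic energy in the gas phase, raises the barrier, counted from the reactant at its lowest located minimum, by 11.1 kcal/mol.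

Continuum media come last. First medium, first model: going from the gas phase to a conductor-like polarizable continuum model of acetonitrile at B3LYP-D3(BJ)/def2-SVP, in electronic energy, raises the barrier, counted from the reactant at its lowest located minimum, by 2.3 kcal/mol. Same medium, second model: going from the gas phase to the SMD (solvation model based on density) continuum model of acetonitrile at B3LYP-D3(BJ)/def2-SVP, in electronic energy, raises the barrier, counted from the reactant at its lowest located minimum, by 2.9 kcal/mol. Second medium, first model: going from the gas phase to a conductor-like polarizable continuum model of toluene at B3LYP-D3(BJ)/def2-SVP, in electronic energy, raises the barrier, counted from the reactant at its lowest located minimum, by 1.3 kcal/mol. Same medium, second model: going from the gas phase to the SMD (solvation model based on density) continuum model of toluene at B3LYP-D3(BJ)/def2-SVP, in electronic energy, raises the barrier, counted from the reactant at its lowest located minimum, by 1.8 kcal/mol.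

Where does the step lead? The path ends with a reaction energy in electronic energy between the minima at the two ends of the path at ωB97M-V/def2-TZVP//B3LYP-D3(BJ)/def2-SVP in the gas phase that comes to 18.1 kcal/mol. The geometry's own functional has a reaction energy in electronic energy between the minima at the two ends of the path at B3LYP-D3(BJ)/def2-SVP in the gas phase that comes to 15.2 kcal/mol. The two sides also show a reaction energy in electronic energy between the separate, relaxed molecules of the two sides at ωB97M-V/def2-TZVP//B3LYP-D3(BJ)/def2-SVP in the gas phase that comes to 18.6 kcal/mol. The blind forecast of 21.0 kcal/mol for the reaction energy in electronic energy between the separate, relaxed molecules of the two sides at ωB97M-V/def2-TZVP//B3LYP-D3(BJ)/def2-SVP in the gas phase was 2.4 kcal/mol too high.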